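`CC(C)/[C:3](C)=[S+:9]/[O-:2].COC(=O)[CH:1]=[CH2:5]`

Ring first: at the saddle point the reacting atoms C3, S9, O2, C1 and C5 make up a ring of five, and everything in these notes happens inside it. The step as drawn: `CC(C)/[C:3](C)=[S+:9]/[O-:2].COC(=O)[CH:1]=[CH2:5]>>COC(=O)[C@H:1]1[O:2][S:9][C@@:3](C)(C(C)C)[CH2:5]1`.

The step drawn here, read from left to right, is a 1,3-dipolar cycloaddition of a sulfine (a thiocarbonyl oxide) to an alkene.

Reading the left side: in the sulfine, C3 carries a methyl group and an isopropyl group and is double-bonded to S9, and S9 carries O2. Formally S9 is plus and O2 is minus. In the alkene, C1 bears the ester group and C5 is the methylene end. Two bonds have to form: C3-C5 forms and O2-C1 forms. C3-S9 drops to a single bond, and C5-C1 drops to a single bond. The product has a five-membered ring of C1, O2, S9, C3 and C5, with no formal charges left.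

The saddle point, endo and with the ester carbonyl group s-cis to the reacting C5-C1 double bond, and the minima on both sides were optimised at B3LYP-D3(BJ)/def2-SVP. Every other level here is a single point on those geometries. So how high is the barrier, and how far does that number differ from level to level? What does the reaction energy come to at each?

One convention to keep straight: unless something else is named, an energy here is an electronic energy at B3LYP-D3(BJ)/def2-SVP in the gas phase, and a barrier is counted from the separated molecules. The geometry's own level comes out with a barrier of 7.9 kcal/mol in electronic energy above the separated molecules at B3LYP-D3(BJ)/def2-SVP in the gas phase. The first single point brings a barrier of 18.9 kcal/mol in electronic energy above the separated molecules at B3LYP/6-31G(d)//B3LYP-D3(BJ)/def2-SVP in the gas phase. Next in line stands a barrier of 18.7 kcal/mol in electronic energy above the separated molecules at B3LYP/def2-SVP//B3LYP-D3(BJ)/def2-SVP in the gas phase. The calculation then has a barrier of 8.1 kcal/mol in electronic energy above the separated molecules at B3LYP-D3(BJ)/6-31G(d)//B3LYP-D3(BJ)/def2-SVP in the gas phase. After that comes a barrier of 17.9 kcal/mol in electronic energy above the separated molecules at B3LYP-D3(BJ)/def2-TZVP//B3LYP-D3(BJ)/def2-SVP in the gas phase. Last on my list is a barrier of 23.0 kcal/mol in electronic energy above the separated molecules at ωB97X-D/def2-TZVP//B3LYP-D3(BJ)/def2-SVP in the gas phase.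

Now the reaction energies, in the same order. The geometry's own level brings a reaction energy in electronic energy between the separate, relaxed molecules of the two sides at B3LYP-D3(BJ)/def2-SVP in the gas phase that comes to -35.5 kcal/mol. The first single point yields a reaction energy in electronic energy between the separate, relaxed molecules of the two sides at B3LYP/6-31G(d)//B3LYP-D3(BJ)/def2-SVP in the gas phase that comes to -23.9 kcal/mol. Then comes a reaction energy in electronic energy between the separate, relaxed molecules of the two sides at B3LYP/def2-SVP//B3LYP-D3(BJ)/def2-SVP in the gas phase that comes to -25.3 kcal/mol. Next stands a reaction energy in electronic energy between the separate, relaxed molecules of the two sides at B3LYP-D3(BJ)/6-31G(d)//B3LYP-D3(BJ)/def2-SVP in the gas phase that comes to -34.2 kcal/mol. The calculation continues with a reaction energy in electronic energy between the separate, relaxed molecules of the two sides at B3LYP-D3(BJ)/def2-TZVP//B3LYP-D3(BJ)/def2-SVP in the gas phase that comes to -17.3 kcal/mol. The list closes on a reaction energy in electronic energy between the separate, relaxed molecules of the two sides at ωB97X-D/def2-TZVP//B3LYP-D3(BJ)/def2-SVP in the gas phase that comes to -23.3 kcal/mol.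

Now the shifts of the barrier against the geometry's own level, same order again. In electronic energy in the gas phase, the change from B3LYP-D3(BJ)/def2-SVP to B3LYP/6-31G(d)//B3LYP-D3(BJ)/def2-SVP raises the barrier, counted from the separated molecules, by 10.9 kcal/mol. Then the dispersion term on its own: at B3LYP-D3(BJ)/def2-SVP, in electronic energy, the D3(BJ) dispersion term lowers the barrier, counted from the separated molecules, by 10.8 kcal/mol. Next, in electronic energy in the gas phase, the change from B3LYP-D3(BJ)/def2-SVP to B3LYP-D3(BJ)/6-31G(d)//B3LYP-D3(BJ)/def2-SVP moves the barrier, counted from the separated molecules, by 0.2 kcal/mol, which counts as about the same. Then, in electronic energy in the gas phase, the change from B3LYP-D3(BJ)/def2-SVP to B3LYP-D3(BJ)/def2-TZVP//B3LYP-D3(BJ)/def2-SVP raises the barrier, counted from the separated molecules, by 10.0 kcal/mol. And for the final single point, in electronic energy in the gas phase, the change from B3LYP-D3(BJ)/def2-SVP to ωB97X-D/def2-TZVP//B3LYP-D3(BJ)/def2-SVP raises the barrier, counted from the separated molecules, by 15.1 kcal/mol.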